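`C/[N:4]=[C:9](\C)[C:6](C)=[C:7](N)N`

Which of C7-N4, C7-C6, C9-C6 and C9-N4 has to be made, and which change their order, in `C/[N:4]=[C:9](\C)[C:6](C)=[C:7](N)N>>C[N:4]1[C:7](N)(N)[C:6](C)=[C:9]1C`?

What changes in this step is this: a carbon-nitrogen bond forms, a carbon-carbon single bond becomes a double bond, a carbon-carbon double bond becomes a single bond and a carbon-nitrogen double bond becomes a single bond; the class of this step holds steps that start from one molecule, taken from a public data set and computed anew, that share one pattern of such changes with it. Membership goes by the changing bonds and by which of them share an atom, not by what else the molecule bears; the largest member has 9 non-hydrogen atoms.

What is the starting molecule? It is an open chain in which N4, C9, C6 and C7 stand in that sequence. N4 bears a methyl group and is double-bonded to C9. C9 bears a methyl group and is single-bonded to C6. C6 bears a methyl group and is double-bonded to C7. C7 bears two amino groups, and it has no bond to N4.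

Which bond does what? C7-N4 forms and joins the two ends of the chain. C7-C6 drops to a single bond. C9-C6 rises to a double bond. C9-N4 drops to a single bond.

What is new in the product? It is a four-membered ring with one nitrogen atom, N4. N4 now bears its methyl group and two ring bonds, C7 is a saturated ring carbon with both amino groups, and C6 and C9 each carry a methyl group on the ring double bond.

What stands between the two structures? At the saddle point the reacting atoms N4, C7, C6 and C9 form a ring of four atoms.

Measured from the minimum at the reactant end of the path, the two barriers share one level, B3LYP-D3(BJ)/def2-SVP in the gas phase, which also gave geometries and harmonic frequencies; in this class one molecule passes through the saddle point.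

The energy that vibrations keep at absolute zero, the zero-point energy, differs between starting point and saddle point: that difference is added to the electronic barrier.

This step's barrier is 37.4 kcal/mol in electronic energy and 36.1 kcal/mol with zero-point energy: a correction of -1.3 kcal/mol.

Among 212 steps of this class the correction runs from -2.0 kcal/mol to -0.8 kcal/mol in four cases of five, with -1.3 kcal/mol as its median; the step told here lies inside that range.

To estimate a further step of this class, take 1.3 kcal/mol off its electronic barrier and expect to be within 0.7 kcal/mol, as for at least four in five counted steps.

On this step the rule predicts 36.1 kcal/mol, the calculation finds 36.1 kcal/mol, 0.0 kcal/mol away, inside the margin.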